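Let us put both on the board: the first reaction is `NC(=O)[C@@H:4]1[NH:7][CH2:8]1>>NC(=O)[CH2:4][NH+:7]=[CH-:8]`, and the second reaction is `C=C(C)[C:12]1([NH2:10])[CH2:6][CH:2]1N>>C=C(C)[C:12](=[CH2:6])[CH:2](N)[NH2:10]`. Of the hydrogen shift that opens the three-membered ring of the amide and the amino shift that opens the all-carbon three-membered ring, which has the higher barrier, and by how much, in electronic energy and in free energy?

We take the left side of the first reaction and name what we see. The reactant is a three-membered ring made of two carbons and one nitrogen, with a primary amide group on one of the carbons. C4 carries the amide group and one hydrogen. N7 carries one hydrogen. C8 is the ring methylene carbon, and H8 is one of its two hydrogens. Now we read across the arrow and follow H8. C8-H8 breaks and C4-H8 forms, so this hydrogen passes from one ring carbon to the other. C4-C8 breaks in the same step, and the ring is open. C8-N7 rises to a double bond. On the right we have an open chain. C4 has become a methylene carbon between the amide group and N7, N7 still carries its hydrogen, and C8 stands at the end of the chain with one hydrogen. What is there at the end that was absent at the start is a pair of formal charges, plus on N7 and minus on C8, side by side on the new double bond. The two hydrogens on the amide nitrogen stay where they are, and the carbonyl group is untouched on both sides.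

The second reaction also begins with a three-membered ring, this time of three carbons. C12 carries an amino group through N10 and an isopropenyl group. C6 is the ring methylene carbon. C2 carries one hydrogen and a second amino group. Across the arrow we follow N10. C12-N10 breaks and C2-N10 forms, so the amino group passes from one ring carbon to the other. C2-C6 breaks in the same step, and the ring is open. C12-C6 rises to a double bond. On the right C2 holds two amino groups and one hydrogen, C12 is joined to C2, to the isopropenyl group and to C6, and C6 is a terminal methylene. The chain now has two carbon-carbon double bonds on neighbouring carbons, and no formal charge appears on either side of the arrow. The hydrogens here sit on the two amino groups, on C2 and C6, and on the isopropenyl group, and each stays on its atom across the arrow.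

Now the two side by side. Each reaction opens a three-membered ring, and each carries one group from one ring carbon to the other. Each has one bond that forms, two that break, and one that rises to a double bond. In both, one of the bonds that break is a ring bond between two carbons. They part on what moves: a hydrogen atom in one drawing, an amino group in the other. They part on the ring too, which holds a nitrogen in the first reaction and only carbons in the second. The first product carries a pair of formal charges, the second none. The substituents differ as well, an amide group on one ring, two amino groups and an isopropenyl group on the other. In the lists of bonds we have just written down, one or more of the bonds that form or break in the first reaction end at a hydrogen atom, in the second reaction none does; both start from one molecule and end as one; the two are paired because their electronic barriers lie within 5.0 kcal/mol, their heavy atoms within three, they share no molecule and are not of one class.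

Each barrier is counted from the minimum at the reactant end of the path; all stand at ωB97M-V/def2-TZVP on geometries from B3LYP-D3(BJ)/def2-SVP in the gas phase. Zero-point and thermal terms come from a frequency calculation at B3LYP-D3(BJ)/def2-SVP, at 298.15 K.

For the first reaction, in kcal/mol: 72.2 in electronic energy, 69.4 with zero-point energy, 69.4 as an enthalpy, 69.3 as a free energy (harmonic, 1 atm), 69.3 as a free energy (low modes after Grimme, 1 M).

For the second reaction, in kcal/mol: 70.0 in electronic energy, 65.7 with zero-point energy, 66.1 as an enthalpy, 64.8 as a free energy (harmonic, 1 atm), 65.3 as a free energy (low modes after Grimme, 1 M).

Moving the standard state from 1 atm to 1 M leaves both free-energy barriers as they are: in each reaction one species goes in and one saddle point comes out. Apart from the standard state, the last step moves the first reaction's barrier by 0.0 and the second's by +0.5 kcal/mol: the low modes' treatment after Grimme.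

The first reaction's barrier is the higher in both: by 2.2 kcal/mol in electronic energy and by 4.0 kcal/mol in free energy (low modes after Grimme, 1 M), a gap wider by 1.8 kcal/mol. Zero-point energy changes the first reaction's barrier less the second's by +1.5, the step to enthalpy by -0.4, the step to free energy by +1.2 and the last step by -0.5 kcal/mol; a plus raises the first reaction's barrier against the second's. No other step moves the gap as far as zero-point energy does; in 74 of every 100 pairs of this kind (a hydrogen at the changing bonds in one reaction alone; both from one molecule to one) chosen as this one is, computed alike, in which one step leads at all, the same step leads. Zero-point energy shifts the second reaction's barrier by -4.3 and the first reaction's by -2.8 kcal/mol; the lower of the two steps is the second reaction's.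

The breaking bond C8-H8 sits on the ring methylene carbon of the reactant, next to N7. Counted off the drawings, the first reaction has six bonds to hydrogen at its start and the second twelve. The first reaction has six modes above 2,500 cm-1 in the reactant and five at the saddle point; the second has twelve and twelve; in both the first count equals the number of bonds to hydrogen atoms; the first reaction has one such mode fewer at its saddle point and one bond to hydrogen that breaks, C8-H8; the second reaction has none fewer and none that breaks. The first reaction's zero-point step has -4.9 from the modes above 2,500 cm-1 and +2.1 kcal/mol from all other modes together, the second's +0.2 and -4.5 kcal/mol: the part of the modes above 2,500 cm-1 is the lower in the first reaction. The second reaction loses no mode above 2,500 cm-1; there all other modes together take 4.5 kcal/mol. In 79 of 100 pairs of this kind the zero-point step is the lower where a hydrogen is among the atoms whose bonds form or break; in this pair it is the other way round; here every pair of the kind is counted, whichever step leads, and only the two zero-point steps are compared.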